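The reaction as drawn is `CC[C:5]#[CH:2].C[BH:9]C>>CC/[CH:5]=[CH:2]/[B:9](C)C`. In the alkyne, an ethyl group sits on C5, the inner carbon of the triple bond, and a hydrogen sits on C2, the terminal carbon. The partner is dimethylborane, whose boron atom B9 carries two methyl groups and the hydrogen H9 and has three bonds in all. No other group stands on or next to the reacting atoms. The boron atom attaches to the terminal carbon, where the new bond C2-B9 forms. In the same step, H9 passes from boron to the inner carbon: B9-H9 breaks and C5-H9 forms. C2-C5, a triple bond in the alkyne, is a double bond in the product. There, C2 bears the dimethylboryl group beside its original hydrogen, and C5 bears the former H9 beside the ethyl group.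

As drawn, this reaction is a hydroboration of an alkyne by a free monomeric borane, boron and hydrogen adding to one side over four centres; a card (a summary in numbers, counted over reactions of one class) of that class is counted over 32 such reactions that we have computed ourselves; without exception they pair a terminal alkyne with dimethylborane, or methoxyethyne with catecholborane; for each the path counted is the one that forms the new stereogenic double bond in the (E) form. The level is ωB97M-V/def2-TZVP//B3LYP-D3(BJ)/def2-SVP in the gas phase, the energies are electronic, and a barrier counts from the separated molecules. The card's barriers: median 1.6 kcal/mol; eight in ten from 0.0 kcal/mol to 3.4 kcal/mol. With each member left out in turn, the median of the others misses its barrier by 1.6 kcal/mol on the mean and comes within two kcal/mol for 84% of them. Without this reaction in the count the card's median, its estimate, is 1.6 kcal/mol. This reaction's calculated barrier is 1.0 kcal/mol. Held against the range that eight in ten of the card's barriers fill, this barrier lies inside it. Estimate and calculation lie 0.6 kcal/mol apart, the estimate too high; on the mean the card errs by 1.6 kcal/mol, so this miss is the smaller. At the saddle point, for C2-B9 the card's middle eight tenths run from 1.74 Å to 1.82 Å, the card's estimate is 1.77 Å, the calculated length 1.75 Å; for C5-H9 the card's middle eight tenths run from 1.85 Å to 1.97 Å, the card's estimate is 1.87 Å, the calculated length 1.85 Å; for B9-H9 the card's middle eight tenths run from 1.23 Å to 1.25 Å, the card's estimate is 1.25 Å, the calculated length 1.25 Å.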